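`c1csc([C:5]#[N+:7][O-:3])c1.C[C:2]#[C:6]CO`

The ring in which the bonds change has five atoms, C5, N7 and O3 from one molecule and C2 and C6 from the other, as the labels in this reaction show: `c1csc([C:5]#[N+:7][O-:3])c1.C[C:2]#[C:6]CO>>C[c:2]1[c:5](-c2cccs2)[n:7][o:3][c:6]1CO`. The step drawn here, read from left to right, is a 1,3-dipolar cycloaddition of a nitrile oxide to an alkyne. Two bonds form, C5-C2 and O3-C6. In the drawn product, C5 carries the thiophene ring, C2 the methyl group and C6 the hydroxymethyl group.

How high is the saddle point between these structures, and which of several possible numbers deserves the name barrier? What changes when the kind of energy changes, and what when the level of theory changes?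

A height needs a zero and a definition: unless something else is named, barriers are counted from the separated molecules and given in electronic energy, in the gas phase, at ωB97M-V/def2-TZVP//B3LYP-D3(BJ)/def2-SVP. On that footing the calculation finds a barrier of 12.8 kcal/mol above the separated molecules, in electronic energy at ωB97M-V/def2-TZVP//B3LYP-D3(BJ)/def2-SVP in the gas phase.

What do the nuclei add to that bare electronic energy? Zero-point motion leaves the step with a barrier of 13.9 kcal/mol above the separated molecules, in electronic energy with zero-point energy at ωB97M-V/def2-TZVP//B3LYP-D3(BJ)/def2-SVP in the gas phase. Going from electronic energy to electronic energy with zero-point energy at B3LYP-D3(BJ)/def2-SVP in the gas phase raises the barrier, counted from the separated molecules, by 1.1 kcal/mol.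

The enthalpy of activation is the difference in enthalpy between the saddle point and the separated molecules, with the thermal energy and the pressure-volume term included. For this step the value is a barrier of 13.2 kcal/mol above the separated molecules, in enthalpy at ωB97M-V/def2-TZVP//B3LYP-D3(BJ)/def2-SVP in the gas phase. Going from electronic energy to enthalpy at B3LYP-D3(BJ)/def2-SVP in the gas phase moves the barrier, counted from the separated molecules, by 0.4 kcal/mol: the two values count as about the same.

What does free energy make of the same saddle point? The calculation arrives at a barrier of 27.8 kcal/mol above the separated molecules, in free energy (harmonic, 1 atm) at ωB97M-V/def2-TZVP//B3LYP-D3(BJ)/def2-SVP in the gas phase. Going from electronic energy to free energy (harmonic, 1 atm) at B3LYP-D3(BJ)/def2-SVP in the gas phase raises the barrier, counted from the separated molecules, by 15.0 kcal/mol.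

Does the treatment of the low modes matter? With that treatment exchanged, the step has a barrier of 28.0 kcal/mol above the separated molecules, in free energy (low modes after Grimme, 1 atm) at ωB97M-V/def2-TZVP//B3LYP-D3(BJ)/def2-SVP in the gas phase.

The standard state remains to be checked. The harmonic treatment then comes out as a barrier of 25.9 kcal/mol above the separated molecules, in free energy (harmonic, 1 M) at ωB97M-V/def2-TZVP//B3LYP-D3(BJ)/def2-SVP in the gas phase. The low-mode treatment comes out as a barrier of 26.1 kcal/mol above the separated molecules, in free energy (low modes after Grimme, 1 M) at ωB97M-V/def2-TZVP//B3LYP-D3(BJ)/def2-SVP in the gas phase.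

What happens when the geometries stay and the method of the energy is exchanged? One set of structures, the saddle point and the minima on both sides as optimised at B3LYP-D3(BJ)/def2-SVP, gives a barrier in electronic energy above the separated molecules in the gas phase of 7.9 kcal/mol at B3LYP-D3(BJ)/def2-SVP, 6.1 kcal/mol at B3LYP-D3(BJ)/6-31G(d), 13.4 kcal/mol at M06-2X/6-311+G(d,p), 11.5 kcal/mol at M06-2X/6-31G(d) and 12.8 kcal/mol at ωB97M-V/def2-TZVP.

Each exchange can also be set against the level of the geometry itself. From B3LYP-D3(BJ)/def2-SVP to B3LYP-D3(BJ)/6-31G(d)//B3LYP-D3(BJ)/def2-SVP the barrier, counted from the separated molecules, falls by 1.8 kcal/mol; both barriers are in electronic energy in the gas phase. Next, from B3LYP-D3(BJ)/def2-SVP to M06-2X/6-31G(d)//B3LYP-D3(BJ)/def2-SVP the barrier, counted from the separated molecules, rises by 3.6 kcal/mol; both barriers are in electronic energy in the gas phase. Then, from B3LYP-D3(BJ)/def2-SVP to M06-2X/6-311+G(d,p)//B3LYP-D3(BJ)/def2-SVP the barrier, counted from the separated molecules, rises by 5.5 kcal/mol; both barriers are in electronic energy in the gas phase.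

Does a surrounding medium move the saddle point relative to its start? At B3LYP-D3(BJ)/def2-SVP, in electronic energy, a conductor-like polarizable continuum model of toluene in place of the gas phase raises the barrier, counted from the separated molecules, by 1.5 kcal/mol. Next, at B3LYP-D3(BJ)/def2-SVP, in electronic energy, the SMD (solvation model based on density) continuum model of toluene in place of the gas phase raises the barrier, counted from the separated molecules, by 2.4 kcal/mol. Then, at B3LYP-D3(BJ)/def2-SVP, in electronic energy, a conductor-like polarizable continuum model of acetonitrile in place of the gas phase raises the barrier, counted from the separated molecules, by 2.6 kcal/mol. Finally, at B3LYP-D3(BJ)/def2-SVP, in electronic energy, the SMD (solvation model based on density) continuum model of acetonitrile in place of the gas phase raises the barrier, counted from the separated molecules, by 3.0 kcal/mol.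

Where does the step lead? The ring closure has a reaction energy of -68.1 kcal/mol between the minima at the two ends of the path, in electronic energy at B3LYP-D3(BJ)/def2-SVP in the gas phase. The same path has a reaction energy of -75.1 kcal/mol between the minima at the two ends of the path, in electronic energy at ωB97M-V/def2-TZVP//B3LYP-D3(BJ)/def2-SVP in the gas phase.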